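How does the step `C[C:3](C)=[N+:9]=[N-:8].CCC[C:7]#[C:4]C>>CCC[C:7]1=[C:4](C)[C:3](C)(C)[N:9]=[N:8]1` run, how high is its barrier, and where does it end?

The ring in which the bonds change has five atoms: C3, N9, N8, C7 and C4. As drawn, from left to right, this step is a 1,3-dipolar cycloaddition of a diazo compound to an alkyne. Partner A is `C[C:3](C)=[N+:9]=[N-:8]`, which bears C3, N8 and N9, and partner B is `C[C:4]#[C:7]CCC`, which bears C4 and C7. In partner A, C3 carries two methyl groups and is double-bonded to N9, which bears the positive formal charge, while the terminal atom N8 bears the negative one. In partner B, C4 and C7 are the two carbons of the triple bond; C4 carries a methyl group and C7 a propyl chain. Two bonds have to form: C3-C4 and N8-C7. C3-N9 drops to a single bond, and C4-C7 drops to a double bond. In the product neither nitrogen carries a formal charge, and C3 has four bonds to heavy atoms: two to methyl carbons, one to C4 and one to N9.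

Does the path stop at an intermediate between these two ends? The path runs in one stage. How long are the new contacts at the saddle point? The optimised structure has C3-C4 at 2.32 Å and N8-C7 at 2.29 Å at the transition state. The path ends with a C3-C4 distance of 1.51 Å at the product end of the path and an N8-C7 distance of 1.44 Å.

How far has each bond come? Bond orders are Wiberg bond orders in the IAO basis and charges are IAO charges, at B3LYP-D3(BJ)/def2-SVP. The bond order of C3-C4 at the transition state, 0.27, and that of N8-C7, 0.25, are about the same. C3-C4 has made 27% of its change in bond order at the transition state, and N8-C7 has made 23% of its change in bond order. On average the two forming bonds stand at 25% of their change in bond order, and the structure has a synchronicity of 0.92 at the transition state. Among the old bonds of the ring, the same structure has a bond order of 1.28 for C3-N9 at the transition state, a bond order of 2.50 for C4-C7 and a bond order of 2.26 for N9-N8. Where, then, does this point lie between reactants and product? The transition state is early.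

Which partner gives electrons? The frontier orbitals offer one measure: the gap from the HOMO of partner B to the LUMO of partner A at B3LYP-D3(BJ)/def2-SVP, 5.7 eV, is smaller than the gap from the HOMO of partner A to the LUMO of partner B at B3LYP-D3(BJ)/def2-SVP, 6.7 eV. The charges at the saddle point offer another: partner A has given up 0.09 e of charge at the transition state, and partner B has taken up 0.09 e of charge at the transition state.

What does it cost to bend each partner into shape? Unless something else is named, an energy here is an electronic energy at PBE0-D3(BJ)/def2-SVP on geometries from B3LYP-D3(BJ)/def2-SVP in the gas phase and a barrier is counted from the separated molecules. For the bending itself, the electronic distortion energy of partner A at B3LYP-D3(BJ)/def2-SVP in the gas phase, 16.3 kcal/mol, is larger than that of partner B, 11.5 kcal/mol. Opposite these costs stands an electronic interaction energy of -14.6 kcal/mol between the two distorted partners at the transition state at B3LYP-D3(BJ)/def2-SVP in the gas phase.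

How high is the climb? The calculation gives the step a barrier of 12.9 kcal/mol above the separated molecules, in electronic energy at PBE0-D3(BJ)/def2-SVP//B3LYP-D3(BJ)/def2-SVP in the gas phase. Where does the step end? It closes with a reaction energy that comes to -63.7 kcal/mol between the separate, relaxed molecules of the two sides, in electronic energy at PBE0-D3(BJ)/def2-SVP//B3LYP-D3(BJ)/def2-SVP in the gas phase.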